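Look at the groups around the reacting atoms in this reaction as drawn: `C[C:1](=[O:4])[O:9][CH2:3][CH2:7]c1ccc(Br)cc1>>C[C:1]([OH:4])=[O:9].Brc1ccc([CH:7]=[CH2:3])cc1`. As drawn, from left to right, this step is an ester pyrolysis (syn elimination of an acid from a carboxylic or carbonic ester).

What do you have on the left? An acetate ester. C1 is the carbonyl carbon: it carries a methyl group, a double bond to O4 and a single bond to O9. O9 is bonded to C3, a methylene carbon, and C3 is joined to C7, a second methylene carbon. And what sits on C7? A benzene ring, with a bromine on the ring carbon para to C7, and H7, one of the two hydrogens on that carbon. No atom in the drawing bears a formal charge.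

Which atoms take part? Six of them: C1, O4, H7, C7, C3 and O9. At the saddle point they form a ring of six atoms. The benzene ring with its bromine and the methyl group on C1 stand outside the bonds that change.

Which bonds are those? O4 takes up H7: H7-O4 forms and H7-C7 breaks. C3-O9 breaks as well, and that parts the two-carbon chain from the acetate oxygen. C7-C3 rises to a double bond, O9-C1 rises to a double bond, and C1-O4 drops to a single bond.

What comes out? Two molecules. One is acetic acid, `C[C:1](=[O:9])[OH:4]`, in which C1 now bears the hydroxyl oxygen O4 and the carbonyl oxygen O9. The other is the styrene `[CH2:3]=[CH:7]c1ccc(Br)cc1`, whose new vinyl group has C7 on the ring and C3 as its terminal methylene.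

The geometries come from B3LYP-D3(BJ)/def2-SVP; the barriers, electronic energies in the gas phase, count from the reactant at its lowest located minimum. This step's barrier reads 44.0 kcal/mol at B3LYP/def2-SVP and 45.1 kcal/mol at B3LYP-D3(BJ)/def2-SVP, a move by +1.1 kcal/mol. For that change the class's median is -0.2 kcal/mol over 151 steps computed alike; eight of ten lie between -1.1 kcal/mol and +0.7 kcal/mol; this step lies over the upper end of that span. A small median move, -0.2 kcal/mol: what counts on a next step of this class computed alike is the allowance, 0.9 kcal/mol around the barrier at B3LYP/def2-SVP with the median added: it held in eight of ten or more of these steps. For this step the sum did not come within the allowance: 43.8 kcal/mol, 1.3 kcal/mol from its barrier at B3LYP-D3(BJ)/def2-SVP; without the median added the miss is 1.1 kcal/mol; this step is one of the 151 steps counted.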